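`C[C:6](=[C:4]=O)[N:2]=[C:5]=O`

The bonds change in a ring of four atoms at the saddle point: C6, C4, C5 and N2. Ahead of any number, it is worth asking what the structures themselves say. The reactant `C[C:6](=[C:4]=O)[N:2]=[C:5]=O` is an open chain. C6 carries a methyl group, a cumulated carbonyl end through C4, and the nitrogen N2, which in turn holds the carbonyl carbon C5. C4 and C5 each bear an oxygen and have no bond to one another. In the product `C[c:6]1[c:4](=O)[c:5](=O)[n:2]1` these two carbons are joined, so a ring closes: C5-C4 forms. That is the only new bond, and no bond breaks. The whole step reads `C[C:6](=[C:4]=O)[N:2]=[C:5]=O>>C[c:6]1[c:4](=O)[c:5](=O)[n:2]1`.

The saddle point and the minima on both sides of it were optimised at B3LYP-D3(BJ)/def2-SVP in the gas phase. Every other level is a single point on those structures. What must a sceptic know next? How high is the climb at the level of the geometries? What does each of the other levels make of it? How does each differ from the starting level?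

A convention is needed at this point, where the energies begin: energies are given in electronic energy at B3LYP-D3(BJ)/def2-SVP in the gas phase, unless something else is named, and a barrier is counted from the minimum at the reactant end of the path. For the closure of this chain, the geometry's own level returns a barrier in electronic energy above the minimum at the reactant end of the path at B3LYP-D3(BJ)/def2-SVP in the gas phase that comes to 40.6 kcal/mol. The single points at the second level yield a barrier in electronic energy above the minimum at the reactant end of the path at B3LYP/def2-SVP//B3LYP-D3(BJ)/def2-SVP in the gas phase that comes to 41.0 kcal/mol. The next level in turn brings a barrier in electronic energy above the minimum at the reactant end of the path at M06-2X/def2-TZVP//B3LYP-D3(BJ)/def2-SVP in the gas phase that comes to 43.1 kcal/mol. The remaining one comes out with a barrier in electronic energy above the minimum at the reactant end of the path at ωB97M-V/def2-TZVP//B3LYP-D3(BJ)/def2-SVP in the gas phase that comes to 38.9 kcal/mol.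

What lies at the other end of the path? Here too the question is put to each level in turn. The optimisation level has an 11.7 kcal/mol reaction energy in electronic energy between the minima at the two ends of the path at B3LYP-D3(BJ)/def2-SVP in the gas phase. The second level has an 11.9 kcal/mol reaction energy in electronic energy between the minima at the two ends of the path at B3LYP/def2-SVP//B3LYP-D3(BJ)/def2-SVP in the gas phase. Then comes a 9.5 kcal/mol reaction energy in electronic energy between the minima at the two ends of the path at M06-2X/def2-TZVP//B3LYP-D3(BJ)/def2-SVP in the gas phase. After it stands a 4.8 kcal/mol reaction energy in electronic energy between the minima at the two ends of the path at ωB97M-V/def2-TZVP//B3LYP-D3(BJ)/def2-SVP in the gas phase.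

Now the barriers can be held against the level of the geometries, one level at a time and in the same order. Set against B3LYP-D3(BJ)/def2-SVP, B3LYP/def2-SVP//B3LYP-D3(BJ)/def2-SVP moves the barrier, counted from the minimum at the reactant end of the path, by 0.5 kcal/mol, which counts as about the same, both in electronic energy in the gas phase. Set against B3LYP-D3(BJ)/def2-SVP, M06-2X/def2-TZVP//B3LYP-D3(BJ)/def2-SVP raises the barrier, counted from the minimum at the reactant end of the path, by 2.6 kcal/mol, both in electronic energy in the gas phase. Set against B3LYP-D3(BJ)/def2-SVP, ωB97M-V/def2-TZVP//B3LYP-D3(BJ)/def2-SVP lowers the barrier, counted from the minimum at the reactant end of the path, by 1.7 kcal/mol, both in electronic energy in the gas phase.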